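The structures as drawn, `c1cc(oc1)/C=C(/C)C(=O)c1c([c:2]c(CCC/C=C/NC(=O)OC)oc1=O)OC[CH:5]=[CH2:1]>>c1(c2OC[C@H:5]([CH2:1])[c:2]2c(oc1=O)CCC/C=C/NC(OC)=O)C(/C(=C\c1ccco1)C)=O`, place C2 on a ring and give it no hydrogen: it carries the unpaired electron. The ring that bears the allyloxy group has six members, one of them an oxygen. On one side, C2 has a neighbour that holds the ether oxygen of the allyl group. On the other side, its neighbour holds a carbon chain with a methyl carbamate on its alkene. The next ring carbon beyond the ether oxygen carries an acyl group that includes a furan ring. C5 is the inner carbon of the allyl double bond, joined through a methylene to the ether oxygen, and C1 is its terminal methylene. Comparing the two sides, C5-C2 forms and C1-C5 becomes a single bond. The ether oxygen and its methylene become part of a new ring, and in the product the unpaired electron sits on C1. The drawing shows a five-membered ring closure by an aryl radical onto an allyl group.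

How close are C5 and C2 in the transition structure, and what has become of the allyl double bond there? The transition state has C5-C2 at 2.36 Å in the transition structure and a C1-C5 distance of 1.34 Å in the transition structure. For comparison, the allyl double bond appears with a C1-C5 length of 1.32 Å at the reactant end. The new ring comes with a C5-C2 length of 1.52 Å at the path's product end, next to a C1-C5 distance of 1.49 Å at the product end.

How large is the barrier, and where does the step finish? For these two questions, energies are gas-phase electronic energy, counted from the reactant-side minimum. OrbMol v2 (a neural network potential) provided energies and structures. The closure has a 3.4 kcal/mol barrier. The calculation places the step at a -37.8 kcal/mol reaction energy, between the minima at either end. One initial conformer underlies the barrier. The potential stands in for ωB97M-V/def2-TZVPD.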